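`c1ccc(S[C:8]([CH:1]=[CH2:5])=[CH2:7])cc1.FC(F)[CH:4]=[O:3]`

A phenylthio group sits on C8, the inner diene carbon joined to the methylene end C7. Its neighbour C1 carries a hydrogen and is joined to the other methylene end, C5. A difluoromethyl group sits on C4, the carbonyl carbon of the aldehyde, and O3 is the carbonyl oxygen. Written whole, the step is `c1ccc(S[C:8]([CH:1]=[CH2:5])=[CH2:7])cc1.FC(F)[CH:4]=[O:3]>>FC(F)[C@H:4]1[CH2:5][CH:1]=[C:8](Sc2ccccc2)[CH2:7][O:3]1`. The step drawn here, read from left to right, is a hetero-Diels-Alder reaction of a diene with a heterodienophile.

Which bonds must change? Two bonds form, C5-C4 and C7-O3, and they close a six-membered ring that holds O3. C1-C8 rises to a double bond. C5-C1 drops to a single bond, C8-C7 drops to a single bond and C4-O3 drops to a single bond. The phenylthio group stays on C8, now a carbon of the ring double bond.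

How high should the barrier be? The forecaster reasoned that the sulfur lone pair would raise the diene's occupied orbital. It reasoned that the difluoromethyl group would lower the aldehyde's empty orbital and make C4 the electrophilic site. The forecaster expected this pairing to keep the barrier well below that of an unactivated aldehyde with butadiene.

How much energy should the whole step release? The forecaster reasoned that trading a carbon-carbon pi bond and a carbon-oxygen pi bond for one new bond of each kind would release energy. It thought the strong carbonyl pi bond would make the gain smaller than in an all-carbon case. It also expected the lost conjugation of the diene to temper the gain.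

Now the calculation. Unless the sentence names something else, read every energy as electronic energy at ωB97M-V/def2-TZVP on geometries from B3LYP-D3(BJ)/def2-SVP in the gas phase and every barrier as measured from the separated molecules. For the climb to the saddle point, the calculation finds a barrier of 18.0 kcal/mol at ωB97M-V/def2-TZVP//B3LYP-D3(BJ)/def2-SVP in the gas phase, in electronic energy, above the separated molecules. The blind forecast of 19.0 kcal/mol for the barrier in electronic energy above the separated molecules at ωB97M-V/def2-TZVP//B3LYP-D3(BJ)/def2-SVP in the gas phase lies 1.0 kcal/mol over the calculated value and counts as a hit.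

What do other levels give on the same geometries? With the saddle point and the minima on both sides kept as optimised at B3LYP-D3(BJ)/def2-SVP, the barrier in electronic energy above the separated molecules in the gas phase comes to 10.1 kcal/mol at B3LYP-D3(BJ)/def2-SVP, 13.2 kcal/mol at PBE0-D3(BJ)/def2-TZVP, 17.5 kcal/mol at ωB97X-D/6-311+G(d,p), 14.1 kcal/mol at ωB97X-D/def2-SVP and 18.0 kcal/mol at ωB97M-V/def2-TZVP. Read against the geometry's own level, in electronic energy in the gas phase, the change from B3LYP-D3(BJ)/def2-SVP to ωB97X-D/def2-SVP//B3LYP-D3(BJ)/def2-SVP raises the barrier, counted from the separated molecules, by 4.0 kcal/mol. Likewise, in electronic energy in the gas phase, the change from B3LYP-D3(BJ)/def2-SVP to PBE0-D3(BJ)/def2-TZVP//B3LYP-D3(BJ)/def2-SVP raises the barrier, counted from the separated molecules, by 3.1 kcal/mol. In the same way, in electronic energy in the gas phase, the change from B3LYP-D3(BJ)/def2-SVP to ωB97X-D/6-311+G(d,p)//B3LYP-D3(BJ)/def2-SVP raises the barrier, counted from the separated molecules, by 7.4 kcal/mol.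

Where does the step lead? The path has a reaction energy of -30.8 kcal/mol at ωB97M-V/def2-TZVP//B3LYP-D3(BJ)/def2-SVP in the gas phase, in electronic energy, between the minima at the two ends of the path. The same path shows a reaction energy of -28.3 kcal/mol at B3LYP-D3(BJ)/def2-SVP in the gas phase, in electronic energy, between the minima at the two ends of the path. The step has a reaction energy of -34.3 kcal/mol at ωB97M-V/def2-TZVP//B3LYP-D3(BJ)/def2-SVP in the gas phase, in electronic energy, between the separate, relaxed molecules of the two sides. The blind forecast of -20.0 kcal/mol for the reaction energy in electronic energy between the separate, relaxed molecules of the two sides at ωB97M-V/def2-TZVP//B3LYP-D3(BJ)/def2-SVP in the gas phase lies 14.3 kcal/mol over the calculated value.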